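Which bonds change in the step `CS[C:3](=[S:8])[O:7][c:1]1ccccc1C(=O)N(C)C>>CS[C:3]([S:8][c:1]1ccccc1C(=O)N(C)C)=[O:7]`, where between reactant and product does its transition state lie, and how high is its barrier?

C1 is a carbon of the benzene ring, and the dimethylamide group stands on the ring carbon next to it. O7 links C1 to C3 on the left side of the drawing. C3 also bears a methylthio group and, as drawn, a double bond to S8. As drawn, from left to right, this step is a 1,3 shift of an aryl group from oxygen to sulfur in O-aryl thiono compounds. The C1-O7 bond breaks and the C1-S8 bond forms. As drawn, O7-C3 rises to a double bond and C3-S8 drops to a single bond.

How long are the two bonds at C1 on the way across? The reactant has a C1-O7 distance of 1.39 Å at the reactant end of the path, and the product has a C1-S8 distance of 1.79 Å at the product end of the path. The optimised saddle point has C1-S8 at 2.32 Å and C1-O7 at 1.89 Å at the transition state.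

How far has each bond come there? Charges are IAO charges and bond orders are Wiberg bond orders in the IAO basis, at B3LYP-D3(BJ)/def2-SVP. The saddle point carries a C1-S8 bond order of 0.51 at the transition state and a C1-O7 bond order of 0.41. C1-S8 has made 50% of its change in bond order, and C1-O7 has made 58% of its change in bond order. At C3, the same structure has an O7-C3 bond order of 1.42 and a C3-S8 bond order of 1.34.

What happens to the charge on the two atoms that exchange C1? The calculation has O7 with a charge of -0.29 e at the reactant end of the path and O7 with a charge of -0.38 e at the transition state. For the other atom it has S8 with a charge of -0.13 e at the reactant end of the path and S8 with a charge of -0.04 e at the transition state.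

Where does this structure lie between the two ends? This is a central transition state, and the path runs in one stage.

How high is the climb, and where does the step end? Here the level is ωB97M-V/def2-TZVP//B3LYP-D3(BJ)/def2-SVP in the gas phase, energies are told in electronic energy and a barrier is measured from the reactant at its lowest located minimum, save where something else is named. The calculation arrives at a barrier that comes to 44.4 kcal/mol above the reactant at its lowest located minimum, in electronic energy at ωB97M-V/def2-TZVP//B3LYP-D3(BJ)/def2-SVP in the gas phase. The step closes with a -11.0 kcal/mol reaction energy between the reactant and the product, each at its lowest located minimum, in electronic energy at ωB97M-V/def2-TZVP//B3LYP-D3(BJ)/def2-SVP in the gas phase.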